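`CC[C:5](/[CH:6]=[N:9]/c1ccc(C(C)=O)cc1)=[N+:7]=[N-:8]`

Which bonds have to be made and broken here, and between which of the labelled atoms C5, C6, N7, N8 and N9? You can read that off the reaction as drawn: `CC[C:5](/[CH:6]=[N:9]/c1ccc(C(C)=O)cc1)=[N+:7]=[N-:8]>>CC[c:5]1[cH:6][n:9](-c2ccc(C(C)=O)cc2)[n:8][n:7]1`. As drawn, from left to right, this step is a ring closure of an alpha-diazoimine to a 1,2,3-triazole.

What stands on the left? You have one open-chain molecule that holds a diazo group and an imine. C5 is the diazo carbon. The diazo unit ends in N7, with the formal plus charge, and N8, with the formal minus charge. The imine is the double bond between C6 and N9.

And on the right? You again have one molecule, built from the same atoms: a neutral five-membered ring of two carbons and three nitrogens.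

Which bond is new? N9-N8 forms, and it closes the ring by joining the imine nitrogen to the terminal nitrogen of the diazo group. Does any bond break? None does, as drawn. Write the ring with localised bonds and you see three further changes: N9-C6 and C5-N7 each drop to a single bond, and C6-C5 rises to a double bond. The formal charges on N7 and N8 are gone on the product side.

What sits at the reacting atoms? C5 carries an ethyl group, and C6 carries a hydrogen. On N9 you find a para-acetylphenyl group.

Each reaction energy is the difference between the minima at the two ends of the path: what the product side has, less what the reactant side has; geometries, harmonic frequencies and energies are all computed at B3LYP-D3(BJ)/def2-SVP in the gas phase; in this class one molecule becomes another; each species counts as an ideal gas at 1 atm, 298.15 K; what is called the entropy term is minus the temperature times the change of entropy: plus where entropy is lost, minus where it is gained. The electronic reaction energy of this step, -19.7 kcal/mol, becomes -16.3 kcal/mol in free energy: the correction amounts to +3.4 kcal/mol. Zero-point energy and thermal enthalpy give +1.2 kcal/mol of the correction, the entropy term +2.2 kcal/mol. Over all 676 computed steps in which one molecule becomes another, whatever their class, none larger than 25 non-hydrogen atoms, the median correction is +0.7 kcal/mol, four in five from -1.7 kcal/mol to +3.7 kcal/mol; a step of an unknown class can go by the rule by the count of molecules: its electronic reaction energy alone, with a margin of 3.7 kcal/mol. In this one class 39 steps are counted: median correction +3.4 kcal/mol, four fifths of them between +2.9 kcal/mol and +3.9 kcal/mol; this step's own correction lies inside that range. Knowing the class sharpens the estimate: add 3.4 kcal/mol to the electronic reaction energy of a further step to reach the one in free energy, margin 0.5 kcal/mol, that range's farthest reach from its median, which covers at least four in five of the counted steps; what the margin covers is the correction's spread, not the error of a reaction energy. This step by the count of molecules: -19.7 kcal/mol unchanged, against -16.3 kcal/mol from the calculation, a gap of 3.4 kcal/mol, inside the count's margin of 3.7 kcal/mol. With the class's median, -19.7 kcal/mol plus 3.4 kcal/mol, the estimate for this step, -16.3 kcal/mol, meets the computed value to the tenth; here the class's rule comes nearer.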